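Two bonds have to break in `C[C@H:4]1[C:3](=[O:5])[CH2:6][CH:1]=[C:9]1c1ccoc1>>C/[CH:4]=[C:9](/c1ccoc1)[CH:1]=[CH2:6].[C-:3]#[O+:5]`: C4-C3 and C6-C3, the two ring bonds held by the carbonyl carbon C3. No new bond forms between atoms that were apart; every other change is a change of order between atoms already bonded. C4-C9 rises to a double bond. C1-C6 rises to a double bond. C9-C1 drops to a single bond. C3-O5 rises to a triple bond, the one drawn for carbon monoxide.

Now the drawing of the starting material. `C[C@H:4]1[C:3](=[O:5])[CH2:6][CH:1]=[C:9]1c1ccoc1` is a five-membered ring ketone. C3 carries O5 and has C4 on one side and C6 on the other. C4 carries a methyl group and one hydrogen, and C6 is a methylene. The ring double bond joins C1 to C9, and C9 also bears a furan ring. Follow the ring round and C4 is attached to C9, while C6 is attached to C1.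

Take C3 away with O5 and the ring is gone. What remains of it is an open chain of four carbons, C4, C9, C1 and C6, with a double bond at each end. That chain, with its methyl group and furan ring still in place, is the diene `[CH2:6]=[CH:1]/[C:9](=[CH:4]\C)c1ccoc1`. The other product is `[C-]#[O+]`. No hydrogen changes place in the drawing: C6 is a methylene on both sides of the arrow, at the end of the diene in the product. C4 is a stereocentre in the ketone and a carbon of a double bond in the diene. The furan ring is drawn the same on both sides.

A chemist planning to lose carbon monoxide from this ring has one plain question: how high is the barrier?

No structure was relaxed in a solvent: each number there rests on single points at the gas-phase geometries and is set against the gas phase; energies are electronic, at B3LYP-D3(BJ)/def2-SVP, the barrier counted from the minimum at the reactant end of the path; 0.5 kcal/mol or less counts as about the same.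

The calculation gives a barrier of 56.6 kcal/mol in the gas phase.

For acetonitrile, the conductor-like model raises the barrier by 1.8 kcal/mol; SMD raises it by 2.9 kcal/mol.

For toluene, the conductor-like model raises the barrier by 1.0 kcal/mol; SMD raises it by 2.2 kcal/mol.

Of the two solvents in the conductor-like model, acetonitrile gives the higher barrier, by 0.8 kcal/mol.

Charges are IAO charges.

The labelled atoms are, as drawn, the ring carbons C1, C3, C4, C6 and C9 and the carbonyl oxygen O5; at them C4-C3 and C6-C3 break, C4-C9 and C1-C6 each rise to a double bond, C9-C1 drops to a single bond and C3-O5 rises to a triple bond.

The labelled atoms bear 0.40 e less charge, whatever its sign, at the transition state than at the reactant end of the path.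

In every 100 steps computed alike whose labelled atoms bear over 0.10 e less charge, signs aside, at the transition state, acetonitrile in the conductor-like model lowers the barrier in 31, raises it in 33 and leaves it about the same in 36: this step belongs to the 33 with the higher barrier; in SMD acetonitrile raises this step's barrier.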